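The step is drawn as `Cc1c(C)c2c(c(C)c1O)CC[C@](C)(C[OH:6])O2.Cn1cc[n+:5]([C:9](C)=O)c1.CC(C)C(=O)[O-:2]>>Cc1c(C)c2c(c(C)c1O)CC[C@](C)(C[O:6][C:9](C)=O)O2.CC(C)C(=O)[OH:2].Cn1cc[n:5]c1`. O6 is the oxygen of a primary hydroxyl group of the substrate: it carries H6 and is bonded to a methylene group, and that methylene carbon is joined to a ring carbon bearing a methyl group and the ring oxygen. A second hydroxyl group stands on the benzene ring of the substrate; it carries no label, and the drawn product keeps it. C9 is the carbonyl carbon of the acetyl methylimidazolium. It bears a methyl group, the carbonyl oxygen and N5, and N5 is the ring nitrogen with the formal positive charge as drawn. O2 is an oxygen of the isobutyrate and holds the formal negative charge.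

The drawing shows an acyl transfer from an acyl imidazolium ion to an alcohol, with a carboxylate taking the proton.

In the products the acetyl group stands on O6 as an ester, the isobutyrate has become the acid with the former H6 on O2, and the imidazole ring is neutral at N5. O6-C9 and H6-O2 are the new bonds; C9-N5 and O6-H6 are lost. Bond orders are Wiberg's, from GFN2-xTB.

How long are these bonds at the transition state, and how far has each one changed there? Is C9 bonded to both oxygen and nitrogen to a like degree, and where does H6 stand between O6 and O2?

The optimised saddle point has 1.95 Å for O6-C9 and 1.29 Å for H6-O2 and 1.52 Å for C9-N5 and 1.13 Å for O6-H6 in the transition state. The breaking bonds appear with C9-N5 of length 1.46 Å at the reactant end of the path and O6-H6 at 0.99 Å at the reactant end of the path. The forming bonds appear with an O6-C9 distance of 1.37 Å at the path's product end and H6-O2 at 0.98 Å at the path's product end.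

The carbon centre comes next: the saddle point carries an O6-C9 bond order of 0.32 at the saddle beside a C9-N5 bond order of 0.82. For the proton, the computed structure carries an H6-O2 bond order of 0.33 beside an O6-H6 bond order of 0.50.

What is the barrier, and where does the step end? Barriers are counted from the minimum on the reactant side, as gas-phase electronic energy; at the start of the path the molecules form a single complex. A neural network potential named OrbMol v2 gave both geometries and energies. The potential was built to copy ωB97M-V with def2-TZVPD. Electronic energies were corrected by a small network trained on like steps at the potential's target DFT level.

The computation returns an activation barrier of 4.1 kcal/mol. For the step as a whole, the computed value is a -23.2 kcal/mol reaction energy between the path's two minima, the products staying together as one complex. One arrangement and conformer of the partners was followed, and a lower one may exist. Electronic energies contain no zero-point energy, while a hydrogen moves in this step. The path ends with the imidazole off the carbon, and a shallow adduct in between cannot be ruled out at the reference level.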